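Which groups sit on the reacting atoms? The reaction as drawn is `CCC[C:2](CCC)=[N+:8](C)[BH3-:6]>>CCC[CH:2](CCC)[N:8](C)[BH2:6]`. Two propyl chains sit on C2, a methyl group sits on N8, and B6 bears H6 and two further hydrogens. As drawn, from left to right, this step is a hydride shift from boron to carbon in the Lewis adduct of a borane and an imine. The step starts from the Lewis adduct of the borane and the imine, and the B-N bond stays; the saddle point and the path are computed here for that adduct alone, in the gas phase.

What is each molecule? The left side holds one molecule, the adduct, in which C2 and N8 are joined by a double bond. As drawn, N8 carries a positive formal charge there and B6 a negative one. The right side also holds one molecule, an aminoborane, in which neither N8 nor B6 carries a formal charge.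

Which bonds are new and which are gone? On the reactant side, H6, B6, N8 and C2 form a chain of bonds, and the new C2-H6 bond links the two ends of that chain. The B6-H6 bond is gone from the product side. C2-N8 drops to a single bond.

What sits at the reacting atoms on the product side? C2 bears the former H6 and has four single bonds. Its two propyl chains are alike, and C2 is no stereocentre. B6 has three single bonds on the product side and four on the reactant side. N8 has three single bonds on the product side, and on the reactant side it has two single bonds and the double bond.

Each reaction energy is the difference between the reactant and the product, each at its lowest located minimum: what the product side has, less what the reactant side has; everything here is at B3LYP-D3(BJ)/def2-SVP in the gas phase, the geometries and harmonic frequencies too; in this class one molecule becomes another. This step's reaction energy is -23.3 kcal/mol in electronic energy and -21.5 kcal/mol with zero-point energy: a correction of +1.8 kcal/mol. Zero-point energy is what vibrations hold even at absolute zero; as many molecules leave as entered, and what changes is how stiff the vibrations are. For the 14,077 computed steps of whatever class in which one molecule becomes another, the largest with 26 non-hydrogen atoms, 0.0 kcal/mol is the median correction, and from -0.9 kcal/mol to +1.8 kcal/mol lie four in five; without a class to go by, the estimate is the electronic reaction energy itself, give or take 1.8 kcal/mol. Within the class, over 90 counted steps, the correction has its median at +1.8 kcal/mol; +1.1 kcal/mol to +2.8 kcal/mol holds four of five; this step lies inside that range. The finer rule puts the reaction energy with zero-point energy of a further step of the class at its electronic reaction energy plus 1.8 kcal/mol, margin 1.0 kcal/mol, as far as that range reaches from the median; what the margin covers is the correction's spread, not the error of a reaction energy. On this step the coarser rule adds nothing: -23.3 kcal/mol against -21.5 kcal/mol computed, 1.8 kcal/mol apart, inside the coarser rule's margin of 1.8 kcal/mol. The class's rule on this step: -23.3 kcal/mol plus 1.8 kcal/mol gives -21.5 kcal/mol, which is the computed value to the tenth; here the class's rule comes nearer.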